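A: Here is the step as drawn: `CCO[C:6]1=[CH:7][C@@:9](C)([C:5](C)=O)[CH:4]=[CH:3]1>>CCO[C:6]1=[CH:3][CH:4]=[C:9](C)[C@@H:7]1[C:5](C)=O`. Start with the groups. The ring has five carbon atoms. On the left, C9 carries a methyl group and the acetyl group, whose carbonyl carbon is C5. The ring neighbours of C9 are C7 and C4. C7 is joined to C6, and C6 bears the ethoxy group.

B: And on the right?

A: C7 carries a hydrogen and the acetyl group, and C9 has its methyl group. So C5-C9 breaks and C5-C7 forms. In the ring, C9-C4 and C6-C3 rise to double bonds, while C7-C6 and C3-C4 drop to single bonds. As drawn, from left to right, this step is a [1,5]-sigmatropic shift of an acyl group around a cyclopentadiene ring.

B: What would one expect from those groups?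

A: The forecaster reasoned that the ethoxy group on C6 would make C7 a good nucleophile toward C5. It judged that acyl groups should migrate more readily than alkyl groups. It expected a moderate barrier below that of a methyl shift.

B: And the course of the bonds?

A: The forecaster thought the donor side would drive bond formation, so C5-C7 should change before C5-C9. It pictured a bridged arrangement with no intermediate, so the path would run as one continuous stage. The transition state should sit roughly midway between the two ends, with a product lying downhill and a bridged structure needing distortion.

B: Then let us walk the path. What do we look at?

A: The atoms around C5. Unless the sentence names something else, read every energy as electronic energy at B3LYP-D3(BJ)/def2-SVP in the gas phase and every barrier as measured from the minimum at the reactant end of the path. By bond order is meant the Wiberg bond order in the IAO basis. For C5 and its neighbours C7 and C9, once 24% of the stretch of the path in which the bonds change lies behind, the electronic energy at B3LYP-D3(BJ)/def2-SVP in the gas phase has come to 8.6 kcal/mol above the minimum at the reactant end of the path; C5-C7 measures 2.22 Å (bond order 0.09), C5-C9 measures 1.60 Å (0.84).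

B: Where does the transition state lie?

A: The transition state lies at 57% of the stretch of the path in which the bonds change. The blind forecast that the transition state would be central holds: early or late is judged here by the bond orders: on average the two forming and breaking bonds have come 49% of their way at the transition state (early under 40%, late over 60%), which makes it central; the place on the way, in per cent of the stretch, is a second measure.

B: How high is the top?

A: The calculation arrives at a 25.6 kcal/mol barrier above the minimum at the reactant end of the path, in electronic energy at ωB97M-V/def2-TZVP//B3LYP-D3(BJ)/def2-SVP in the gas phase. Beside it stands a 21.2 kcal/mol barrier above the minimum at the reactant end of the path, in electronic energy at B3LYP-D3(BJ)/def2-SVP in the gas phase. The blind forecast of 29.0 kcal/mol for the barrier in electronic energy above the minimum at the reactant end of the path at B3LYP-D3(BJ)/def2-SVP in the gas phase turned out 7.8 kcal/mol too high.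

B: Do C5-C7 and C5-C9 change together or one after the other?

A: C5-C7 is half changed at 59% of the stretch of the path in which the bonds change, and C5-C9 is half changed at 56% of that stretch. The blind forecast that C5-C7 would change before C5-C9 along the path stays open: the calculation does not settle it. As for the shape of the path, the forecast that the path would run in one stage holds: along the path the bonds change in one stage.

B: And further along, what do C5-C7 and C5-C9 show?

A: Once 76% of the stretch of the path in which the bonds change lies behind, the electronic energy at B3LYP-D3(BJ)/def2-SVP in the gas phase has come to 12.4 kcal/mol above the minimum at the reactant end of the path; C5-C7 measures 1.69 Å (bond order 0.75), C5-C9 measures 2.10 Å (0.16). From the point at 76% of that stretch the energy has 18.7 kcal/mol yet to fall to the minimum at the product end of the path. For the step as a whole the calculation gives a -6.3 kcal/mol reaction energy between the minima at the two ends of the path, in electronic energy at B3LYP-D3(BJ)/def2-SVP in the gas phase.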